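`CS[C:9](=[S:4])[O:1][c:7]1ccccc1-c1ccoc1`

Take the starting molecule. C9 carries a methylthio group, a double bond to S4 and a single bond to O1. O1 leads on to C7, a carbon of a benzene ring, and the ring carbon next to C7 bears a furan ring. The reaction as drawn is `CS[C:9](=[S:4])[O:1][c:7]1ccccc1-c1ccoc1>>CS[C:9]([S:4][c:7]1ccccc1-c1ccoc1)=[O:1]`.

What has to change between the two ends? In the product, C9 still carries the methylthio group, but it now bears O1 by a double bond and S4 by a single bond, and S4 is the atom joined to C7. The furan ring remains on the ring carbon next to C7. C7-S4 forms and C7-O1 breaks, so the aryl group ends on S4. O1-C9 rises to a double bond, and C9-S4 drops to a single bond.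

The step drawn here, read from left to right, is a 1,3 shift of an aryl group from oxygen to sulfur in O-aryl thiono compounds.

How high does the saddle point between these two structures stand above the reactant? For the energies below, the level is ωB97M-V/def2-TZVP//B3LYP-D3(BJ)/def2-SVP in the gas phase, the energies are given in electronic energy and a barrier is counted from the reactant at its lowest located minimum, unless something else is named. The climb comes out as a 42.4 kcal/mol barrier in electronic energy above the reactant at its lowest located minimum at ωB97M-V/def2-TZVP//B3LYP-D3(BJ)/def2-SVP in the gas phase.

What becomes of that height when the geometries stay as they are and only the level of the energy changes? The barrier in electronic energy above the reactant at its lowest located minimum in the gas phase, always with the saddle point and the minima on both sides as optimised at B3LYP-D3(BJ)/def2-SVP, comes to 41.4 kcal/mol at B3LYP-D3(BJ)/def2-SVP, 38.8 kcal/mol at B3LYP-D3(BJ)/def2-TZVP, 40.3 kcal/mol at PBE0-D3(BJ)/def2-TZVP, 41.7 kcal/mol at ωB97X-D/6-311+G(d,p) and 42.4 kcal/mol at ωB97M-V/def2-TZVP.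

How far does each of the other levels sit from the one that produced the geometries? Three of them can be set against it. First, in electronic energy in the gas phase, the change from B3LYP-D3(BJ)/def2-SVP to B3LYP-D3(BJ)/def2-TZVP//B3LYP-D3(BJ)/def2-SVP lowers the barrier, counted from the reactant at its lowest located minimum, by 2.6 kcal/mol. Second, in electronic energy in the gas phase, the change from B3LYP-D3(BJ)/def2-SVP to PBE0-D3(BJ)/def2-TZVP//B3LYP-D3(BJ)/def2-SVP lowers the barrier, counted from the reactant at its lowest located minimum, by 1.1 kcal/mol. Third, in electronic energy in the gas phase, the change from B3LYP-D3(BJ)/def2-SVP to ωB97X-D/6-311+G(d,p)//B3LYP-D3(BJ)/def2-SVP moves the barrier, counted from the reactant at its lowest located minimum, by 0.3 kcal/mol: the two values count as about the same.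

Where does the step lead?

The step has a -11.5 kcal/mol reaction energy in electronic energy between the minima at the two ends of the path at B3LYP-D3(BJ)/def2-SVP in the gas phase.

It also has a -13.8 kcal/mol reaction energy in electronic energy between the minima at the two ends of the path at ωB97M-V/def2-TZVP//B3LYP-D3(BJ)/def2-SVP in the gas phase.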